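`[N-:7]=[N+:8]=[O:4].COB(OC)[CH:6]=[CH2:3]>>COB(OC)[C@@H:6]1[O:4][N:8]=[N:7][CH2:3]1`

`[N-:7]=[N+:8]=[O:4].C1CC1[CH:6]=[CH2:3]>>C1CC1[C@@H:6]1[O:4][N:8]=[N:7][CH2:3]1`

One class holds both reactions shown: taken from left to right as drawn, either one is a 1,3-dipolar cycloaddition of nitrous oxide to an alkene.

The single change between the two structures is the group on C6: a dimethoxyboryl group in the dimethoxyboryl member, a cyclopropyl group in the cyclopropyl member. In each member the left-hand side holds two separate molecules: nitrous oxide, an open chain of N7, N8 and O4, and an alkene whose double bond joins C6 to the methylene carbon C3. The right-hand side holds one molecule with a ring of five atoms, in the sequence O4, N8, N7, C3, C6. The bond changes are the same in both members. Two bonds form, O4-C6 and N7-C3. C6-C3 drops to a single bond, and O4-N8 drops to a single bond. No bond is gone outright. The formal charges on N7 and N8 of the left-hand side are absent from the right-hand side. The changed group is attached through boron in the dimethoxyboryl member and through a carbon of a three-membered ring in the cyclopropyl member. On the left-hand side it stands on an alkene carbon, and on the right-hand side on a ring carbon bonded to O4 and C3: on either side, directly on an atom whose bonds change.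

Gas phase and electronic energy are common to the four reaction energies; right-hand side less left-hand side, taken between the separate, relaxed molecules of the two sides: that is either member's reaction energy; the same structures, those optimised at B3LYP-D3(BJ)/def2-SVP, are used at both levels; a difference of 1.0 kcal/mol or less is too close to call; above that, the lower reaction energy is the more negative or less positive one.

The dimethoxyboryl member's reaction energy at B3LYP-D3(BJ)/def2-SVP amounts to -6.6 kcal/mol, the cyclopropyl member's to -8.5 kcal/mol; the two differ by 1.9 kcal/mol, with the cyclopropyl member the lower.

At ωB97M-V/def2-TZVP, -10.1 kcal/mol is computed as the reaction energy of the dimethoxyboryl member, -12.9 kcal/mol as that of the cyclopropyl member, so that the cyclopropyl member lies 2.8 kcal/mol lower.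

The difference, the cyclopropyl member's reaction energy less the dimethoxyboryl member's, is itself a reaction energy: that of a formal exchange, the cyclopropyl member's reaction run forwards and the dimethoxyboryl member's run backwards.

Between B3LYP-D3(BJ)/def2-SVP and ωB97M-V/def2-TZVP the shifts in reaction energy are -3.5 kcal/mol for the dimethoxyboryl member, -4.4 kcal/mol for the cyclopropyl member; that takes the difference from -1.9 kcal/mol to -2.8 kcal/mol: a change of 0.9 kcal/mol.

In this class, where 107 pairs of 124 reactions are counted, the median shift of a reaction energy is 4.9 kcal/mol in size, the median change of a difference 0.6 kcal/mol; eight in ten differences change by 1.0 kcal/mol or less; of 78 pairs with a lower member at B3LYP-D3(BJ)/def2-SVP, that member is still the lower at ωB97M-V/def2-TZVP in 67, the other one in none, and the call is too close in 11; this pair was itself counted.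

If the pair is a new one of this class, carry the difference at B3LYP-D3(BJ)/def2-SVP over unchanged; eight times out of ten the difference at ωB97M-V/def2-TZVP lies within 1.0 kcal/mol of that; the ranking is kept in 67 of 78 ranked pairs; one reaction energy alone shifts by 4.9 kcal/mol in the median, at least double the 0.6 kcal/mol of a difference; the 1.0 kcal/mol reflects how the differences scatter, not how accurate either level is.

This pair: a change of 0.9 kcal/mol in the difference, within the 1.0 kcal/mol that covers eight pairs in ten; the ranking is the same both times: the cyclopropyl member lies lower at B3LYP-D3(BJ)/def2-SVP and at ωB97M-V/def2-TZVP.

How often such an estimate holds was counted on some computed cases of the class; for further cases it may hold less often.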